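Look at what is drawn: `CC(C)/[CH:9]=[S+:3]/[O-:4].C[C:6](c1ncco1)=[CH2:1]>>CC(C)[C@@H:9]1[S:3][O:4][CH2:1][C@:6]1(C)c1ncco1`. On the left, C9 carries an isopropyl group and one hydrogen. It is double-bonded to S3, which bears the formal positive charge and carries O4 with the formal negative charge. Now the partner. C6 carries a methyl group and a five-membered ring with one nitrogen and one oxygen, attached through the ring carbon that lies between those two heteroatoms, and C1 is a plain methylene end. What has to change? Two bonds form, C9-C6 and O4-C1. C9-S3 drops to a single bond, and so does C6-C1. Walk round the product and you count a ring of five atoms: C9, S3, O4, C1, C6. The step drawn here, read from left to right, is a 1,3-dipolar cycloaddition of a sulfine (a thiocarbonyl oxide) to an alkene.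

Where was the geometry found? The saddle point and the minima on both sides were optimised at B3LYP-D3(BJ)/def2-SVP. At that saddle point the reacting atoms form a ring of five atoms, and its shape is exo. Endo and exo go by the alkene's methyl group here, and not by its aryl group. The levels PBE0-D3(BJ)/def2-SVP and ωB97X-D/def2-TZVP are single points on those geometries. That leaves you two questions. How far does the barrier shift when you change level on this one saddle point? And what number stands at each level? You need the convention in hand now: energies are given in electronic energy at B3LYP-D3(BJ)/def2-SVP in the gas phase, unless something else is named, and a barrier is counted from the separated molecules.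

Take the shifts ahead of the barriers. Going from B3LYP-D3(BJ)/def2-SVP to PBE0-D3(BJ)/def2-SVP//B3LYP-D3(BJ)/def2-SVP, in electronic energy in the gas phase, moves the barrier, counted from the separated molecules, by 0.4 kcal/mol, which counts as about the same. And what happens at the remaining level? Going from B3LYP-D3(BJ)/def2-SVP to ωB97X-D/def2-TZVP//B3LYP-D3(BJ)/def2-SVP, in electronic energy in the gas phase, raises the barrier, counted from the separated molecules, by 15.1 kcal/mol.

Now you can put the barriers themselves side by side. With the saddle point and the minima on both sides kept as optimised at B3LYP-D3(BJ)/def2-SVP, the barrier in electronic energy above the separated molecules in the gas phase comes to 6.4 kcal/mol at B3LYP-D3(BJ)/def2-SVP, 6.0 kcal/mol at PBE0-D3(BJ)/def2-SVP and 21.5 kcal/mol at ωB97X-D/def2-TZVP.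

What about the two ends of the path, with the saddle point left aside? For the product against the two starting molecules, you begin with a reaction energy in electronic energy between the separate, relaxed molecules of the two sides at B3LYP-D3(BJ)/def2-SVP in the gas phase that comes to -38.5 kcal/mol. Next to it you can write a reaction energy in electronic energy between the separate, relaxed molecules of the two sides at PBE0-D3(BJ)/def2-SVP//B3LYP-D3(BJ)/def2-SVP in the gas phase that comes to -45.7 kcal/mol. The third entry for your notes is a reaction energy in electronic energy between the separate, relaxed molecules of the two sides at ωB97X-D/def2-TZVP//B3LYP-D3(BJ)/def2-SVP in the gas phase that comes to -26.2 kcal/mol.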